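Which bonds have to be made and broken in `C/[N:9]=[N+:6](\C)[N-:1]c1ccc(Br)cc1.[CH:8]#[CH:4]>>C[N:9]1[N:6](C)[N:1](c2ccc(Br)cc2)[CH:4]=[CH:8]1`? Two bonds have to be made: N9-C8 and N1-C4. N9-N6 drops to a single bond, and C8-C4 drops to a double bond. N6-N1 is drawn single on both sides. Every atom pair bonded in the reactants stays bonded in the product.

What are the two partners? One is an open chain of three nitrogens, N9, N6 and N1. N9 carries a methyl group and is double-bonded to N6. N6 carries the second methyl group and a formal positive charge. N1 carries a formal negative charge and a phenyl ring with bromine para to the nitrogen. The other partner is acetylene, in which C8 and C4 are joined by a triple bond and each carries one hydrogen.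

Which ends meet? The chain ends in N9 and N1, and the alkyne ends in C8 and C4. N9 bonds to C8, and N1 bonds to C4. The two carbons are equivalent as drawn, so the reverse pairing gives the same product.

What does the product look like? It is a ring of five atoms, running N9, N6, N1, C4, C8 and back to N9. Each carbon keeps its hydrogen, N9 and N6 keep their methyl groups, and N1 keeps the bromophenyl ring. N6 and N1 bear no formal charge in the product.

Where do the electrons go on paper-free arrows alone? Three pairs move round the ring: the lone pair on N1 becomes N1-C4, one pair of C8-C4 becomes N9-C8, and the other pair of N9-N6 becomes a lone pair on N6.

What stands between the two ends of the step? At the saddle point the reacting atoms form a ring of five atoms. How high is the barrier to reach it?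

Each number in a solvent rests on single points at the gas-phase geometries, in electronic energy at B3LYP-D3(BJ)/def2-SVP, and is set against the gas phase; the barrier is counted from the complex of the two partners; up to 0.5 kcal/mol counts as about the same. The calculation gives the step a barrier of 17.7 kcal/mol in the gas phase.

For acetonitrile, the conductor-like model raises the barrier by 1.2 kcal/mol; SMD raises it by 0.9 kcal/mol. For toluene, the conductor-like model raises the barrier by 0.7 kcal/mol; SMD raises it by 0.2 kcal/mol: the second counts as about the same as in the gas phase. Acetonitrile and toluene leave the barrier about where the other does, 0.5 kcal/mol apart, both in the conductor-like model.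

By charge is meant the IAO charge. The labelled atoms are, as drawn, the chain nitrogens N9, N6 and N1 and the carbons C8 and C4; at them the new bonds N9-C8 and N1-C4 form, N9-N6 drops to a single bond and C8-C4 drops to a double bond. Signs aside, the labelled atoms bear 0.26 e less charge at the transition state than at the reactant end of the path. Take 100 steps computed alike whose labelled atoms bear over 0.10 e less charge, signs aside, at the transition state: acetonitrile in the conductor-like model lowers the barrier in 31 of them, leaves it about the same in 35 and raises it in 34; this step is among the 34 with the higher barrier; in SMD acetonitrile raises this step's barrier.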